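Start with the groups, straight off the drawing: `C[C:1](=O)[N:7](C)/[CH:3]=[N:8]/c1ccccc1Cl>>C[C:1](=O)[N:8](c1ccccc1Cl)/[CH:3]=[N:7]/C`. On the left, N7 carries three groups: a methyl group, the acetyl group through its carbonyl carbon C1, and the amidine carbon C3. C3 bears one hydrogen and is double-bonded to N8. N8 has two neighbours, C3 and a phenyl ring with a chlorine on the ring carbon next to the one bonded to N8. As drawn, from left to right, this step is a 1,3-shift of an acyl group between the two nitrogens of an amidine.

Besides its nitrogen, C1 holds a methyl group and the carbonyl oxygen, and both stay on it from left to right. The chain N7, C3, N8 is the amidine unit, with C1 bonded to one end of it on the left and to the other end on the right. The two ends differ: methyl on N7, chlorophenyl on N8. So the two sides of the arrow are different molecules, a pair of isomers, and neither drawing holds a formal charge.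

Four bonds change. C1-N7 breaks and C1-N8 forms. N7-C3 rises to a double bond, and C3-N8 drops to a single bond. The chlorophenyl ring and the methyl group on N7 are spectators as drawn: each keeps its bond to its nitrogen, and the ring's own bonds stay as they are.

New in the product: N8 now has three neighbours, namely the chlorophenyl ring, the acetyl group and C3. N7 has two, its methyl group and the doubly bonded C3, which still bears its hydrogen.

B3LYP-D3(BJ)/def2-SVP, gas phase, for energies, geometries and harmonic frequencies alike; in this class one molecule passes through the saddle point, and both barriers count from the reactant at its lowest located minimum.

Vibrations keep half a quantum each even at absolute zero: the zero-point energy; its change on the way to the saddle point goes into the barrier.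

The barrier goes from 38.6 kcal/mol in electronic energy to 36.6 kcal/mol with zero-point energy: by -2.0 kcal/mol.

59 reactions counted for the class: a median correction of -1.7 kcal/mol, four in five between -2.0 kcal/mol and -1.4 kcal/mol.

For a further reaction of the class: its electronic barrier less 1.7 kcal/mol, margin 0.3 kcal/mol: enough in at least four of five counted reactions.

Here: 38.6 kcal/mol less 1.7 kcal/mol leaves 36.9 kcal/mol, against 36.6 kcal/mol computed: 0.3 kcal/mol apart, inside the margin.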